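Every bond stays in place through this step, and you can lay the start over the end without changing a single line of the drawing.

`c1[c:9]([c:3]([n:10]n1-c1c(F)cc(F)cc1)-[c:4]1[c:5]([CH3:1])ccc[cH:6]1)[CH2:11][N:7]1CCC(N2CCCCC2)CC1`

Find the pyrazole ring first. It carries a difluorophenyl ring on one nitrogen, and C11 links its C9 to N7 of a piperidine ring, which bears a second piperidine ring. The moving part is C4-C3, the bond from the benzene ring to pyrazole carbon C3. The step is a turn around the bond that joins two aromatic rings, by way of the flat form. What stands on each side of that bond? Next to the axis, C5 bears a methyl group, C6 bears a hydrogen, C9 bears a methylene carbon and N10 is bare. The origin of geometries and energies is a neural network potential, OrbMol v2.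

The forecaster, given only the drawing and the motion, reasoned that both flanks of C3 pushed the benzene ring out of the pyrazole plane, and that conjugation was too weak to pull it much flatter. The bare N10 left that side roomy, which seemed enough to keep the ring from standing fully upright. In the flat form, the forecaster judged the methyl on C5 passing N10 to be the easier pairing, as the methyl met only a lone pair there and one of its hydrogens could even lean towards the nitrogen. The main clash seemed to lie where the hydrogen on C6 pressed against the methylene on C9, although the outward splay of bonds on the pyrazole eased both contacts compared with a biphenyl. The methylene could help as well, by bending away in plane while N7 stayed perpendicular to the pyrazole; the forecaster mistakenly thought this left only the two methylene hydrogens to straddle the incoming hydrogen on C6, but a perpendicular N7 puts both on the same face of the pyrazole. Widening at C3, slight ring puckering and some recovered conjugation were all thought to soften the peak, and the forecaster settled on a modest barrier.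

Now turn to the calculation. The potential was built to copy ωB97M-V with def2-TZVPD. Which energy do you read here? The scale is gas-phase electronic energy, from the first minimum. The passage costs a barrier of 4.6 kcal/mol. The barrier belongs to one initial conformer. The guess for the barrier, 6.0 kcal/mol, lay 1.4 kcal/mol too high. The end lies at 0.9 kcal/mol against the start, which counts as level.

Which atoms meet during the passage? At the top of the barrier C5 faces N10 and C6 faces C9. Take the two edges in turn. On the edge where C5 faces N10, the closest contact at the top of the barrier is H1···N10 at 2.51 Å. Where C6 passes C9, H6···H11 closes to 2.06 Å at the top of the barrier.

How far does the benzene ring turn? At the top of the barrier the twist about C4-C3 comes to 3°; it is about 60° in the starting form and about 45° in the final form. For the twist at the start the guess, 60°, equals what was computed. The torsion angle C5-C4-C3-C9 is -178° at the top of the barrier. Does anything beyond the axis move? The angle C4-C3-C9 reads 130° at the top of the barrier, against 127° in the starting form and 128° in the final form. C9-C11 turns as well on the way. The torsion angle C3-C9-C11-N7 is 64° at the top of the barrier. Only this passage was computed, not the one that brings C5 past C9.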